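The bonds to make in `C1C[N+:6]([O-:8])=[CH:3]C1.FC(F)C[C:7]#[CH:5]>>FC(F)C[C:7]1=[CH:5][C@@H:3]2CCC[N:6]2[O:8]1` are C3-C5 and O8-C7, and no bond between two atoms is lost altogether. The step drawn here, read from left to right, is a 1,3-dipolar cycloaddition of a nitrone to an alkyne. The nitrone is a ring of five atoms: N6 carries O8, with a formal plus charge on N6 and a formal minus charge on O8; C3 is double-bonded to N6 and holds one hydrogen; three methylene groups link C3 back to N6. The alkyne is a terminal one: C5 holds the hydrogen, and C7 holds a methylene that carries a difluoromethyl group. As drawn, the oxygen end of the nitrone bonds to C7, the alkyne carbon with the side chain, and C3 bonds to C5, the alkyne carbon with the hydrogen. C3-N6 drops to a single bond, and C5-C7 drops to a double bond. The product is a neutral bicycle with no formal charges. Its new ring of five atoms runs C3, C5, C7, O8, N6 and shares C3-N6 with the ring of the nitrone. C3 now bears a hydrogen, C5, N6 and a ring methylene, and it is drawn as a stereocentre of one configuration. The geometries come from B3LYP-D3(BJ)/def2-SVP and stay the same at both levels; the energies are electronic, in the gas phase; by reaction energy is meant the difference between the separate, relaxed molecules of the two sides. The reaction energy of this step is -45.5 kcal/mol at B3LYP/def2-SVP, -52.4 kcal/mol at B3LYP-D3(BJ)/def2-SVP, a shift of -6.9 kcal/mol. Among the 416 steps counted for this class, the shift has a median of -6.9 kcal/mol, eight of ten from -8.7 kcal/mol to -5.4 kcal/mol; this step, one of those counted, lies inside that span. Given a further step of the class, take 6.9 kcal/mol off the value at B3LYP/def2-SVP, and the result estimates its reaction energy at B3LYP-D3(BJ)/def2-SVP, usually to within 1.8 kcal/mol, as far as that span reaches from the median; the margin is on the shift between the two levels alone, not on how accurate either level is. Worked on this step, -45.5 kcal/mol less 6.9 kcal/mol makes -52.4 kcal/mol: the value at B3LYP-D3(BJ)/def2-SVP, to the tenth.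

How often such an estimate holds was counted on some computed cases of the class; for further cases it may hold less often.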